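`COc1ccc(-[n:3]2[n:6][cH:5][n:2][n:4]2)cc1`

The question is what happens to the loss of molecular nitrogen from an aryl-substituted ring when the group on N3 is 4-methoxyphenyl in one member, `COc1ccc(-[n:3]2[n:6][cH:5][n:2][n:4]2)cc1`, and 2-chlorophenyl in the other, `Clc1ccccc1-n1ncnn1`.

Two bonds have to break, C5-N2 and N3-N4, and no bond forms between atoms that were apart. C5-N6 and N4-N2 stay in place and end as the triple bonds drawn on the product side. For the 2-chlorophenyl member the labelled reaction is `Clc1ccccc1-[n:3]1[n:6][cH:5][n:2][n:4]1>>Clc1ccccc1[N-:3][N+:6]#[CH:5].[N:2]#[N:4]`, and for the 4-methoxyphenyl member it is `COc1ccc(-[n:3]2[n:6][cH:5][n:2][n:4]2)cc1>>COc1ccc([N-:3][N+:6]#[CH:5])cc1.[N:2]#[N:4]`.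

Each reactant holds a five-membered ring of four nitrogen atoms and one carbon atom. In that ring N6 stands between N3 and C5, and N4 stands between N3 and N2. The open product carries a negative formal charge on N3 and a positive formal charge on N6, with C5 at its end.

The change sits on N3, an atom whose bond to N4 breaks in this step. N3 keeps its bond to the aryl ring throughout. In the 2-chlorophenyl group the chlorine stands on the ring carbon next to the one bonded to N3, and in the 4-methoxyphenyl group the methoxy group stands across the aryl ring from that carbon. C5-N2 lies opposite N3 in the five-membered ring.

What does this change do to the barrier? Here energies are given in electronic energy at ωB97M-V/def2-TZVP//B3LYP-D3(BJ)/def2-SVP in the gas phase, unless something else is named, and a barrier is counted from the reactant at its lowest located minimum. In the calculation, from the 4-methoxyphenyl member to the 2-chlorophenyl member the barrier in electronic energy above the reactant at its lowest located minimum at ωB97M-V/def2-TZVP//B3LYP-D3(BJ)/def2-SVP in the gas phase goes down by 2.8 kcal/mol, from 49.2 kcal/mol to 46.4 kcal/mol.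

The two transition states come next, and for them by bond order is meant the Wiberg bond order in the IAO basis, by charge the IAO charge, at B3LYP-D3(BJ)/def2-SVP. How long is N3-N4, the breaking bond at the changed group, and then how long is C5-N2 opposite it? What charges do the atoms of these two bonds carry? On all of this, the two members are about the same in the C5-N2 distance, the N3-N4 distance, the charge on C5, the charge on N3, the charge on N4 and the charge on N2, all at the transition state.

Where on the path does the saddle point stand? For the pair, the transition state is late in both members.

Where does the step end? For the separated products, the reaction energy in electronic energy between the separate, relaxed molecules of the two sides at ωB97M-V/def2-TZVP//B3LYP-D3(BJ)/def2-SVP in the gas phase for the 4-methoxyphenyl member, 22.9 kcal/mol, is higher than that for the 2-chlorophenyl member, 18.8 kcal/mol.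

For the method that produced the geometries, the barrier in electronic energy above the reactant at its lowest located minimum at B3LYP-D3(BJ)/def2-SVP in the gas phase for the 4-methoxyphenyl member, 41.2 kcal/mol, is higher than that for the 2-chlorophenyl member, 37.2 kcal/mol.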